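Student: Given `Cc1cc(-c2ccoc2)c[n:8]c1.C[C:6](=[O:4])[O:7][OH:2]>>Cc1cc(-c2ccoc2)c[n+:8]([O-:2])c1.C[C:6]([OH:4])=[O:7]`, which bonds change, how high is the barrier, and what does the transition state look like?

Tutor: At first sight the forecaster pictured a concerted transfer of oxygen. The lone pair on N8 would attack O2, the O2-O7 bond would break, and H2 would move across to O4. Let us put a name on what is drawn and then read the structures slowly. As drawn, from left to right, this step is an oxidation of a pyridine at nitrogen to its N-oxide by a peracid. Partner A is `Cc1c[n:8]cc(-c2ccoc2)c1`, which bears N8, and partner B is `C[C:6](=[O:4])[O:7][OH:2]`, which bears O2, O4, C6, O7 and H2.

Look at partner A first. It is a six-membered ring holding N8, with a methyl group on one ring carbon and a furan ring on another, and neither group stands on a ring atom next to N8. In partner B, H2 sits on O2, O2 is joined to O7, O7 is joined to C6, and C6 carries the double bond to O4. On the product side the N8-O2 bond forms and the O2-O7 bond breaks. The O2-H2 bond breaks too, the H2-O4 bond forms, the O7-C6 bond rises to a double bond and the C6-O4 bond drops to a single bond.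

Now follow the forecast from those structures. The forecaster reasoned that the methyl group and the furan ring would release electron density mildly, and that N8 would be a slightly better nucleophile than in plain pyridine. It reasoned that the weak O2-O7 bond and the placing of O4 as an internal base would make partner B a strong oxygen donor. The forecaster reasoned that no solvent would stabilise the developing charge separation, and it guessed a figure for the barrier on that footing. The forecaster expected the O2-O7 bond to be well stretched and the N8-O2 bond to be partly formed at the transition state. It expected H2 to stay essentially bound to O2, with the proton trailing the heavy atoms. From this the forecaster concluded that the transition state would be central.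

Now for the calculation, and first its frame. The setting, unless another is named: electronic energy, ωB97M-V/def2-TZVP//B3LYP-D3(BJ)/def2-SVP, the gas phase, with a barrier measured from the separated molecules. Begin with what the two molecules pay and what they get back at the saddle point: the 1.5 kcal/mol of electronic energy to distort partner A, the 31.7 kcal/mol of electronic energy to distort partner B and the electronic interaction energy of -21.8 kcal/mol between them add up to the barrier of 11.4 kcal/mol in electronic energy above the separated molecules at B3LYP-D3(BJ)/def2-SVP in the gas phase. The frontier orbitals come next, and here the gap from the HOMO of partner B to the LUMO of partner A at B3LYP-D3(BJ)/def2-SVP, 6.7 eV, is larger than the gap from the HOMO of partner A to the LUMO of partner B at B3LYP-D3(BJ)/def2-SVP, 5.8 eV. The figure you asked about is a barrier of 22.2 kcal/mol at ωB97M-V/def2-TZVP//B3LYP-D3(BJ)/def2-SVP in the gas phase, in electronic energy, above the separated molecules. The blind forecast of 19.0 kcal/mol for the barrier in electronic energy above the separated molecules at ωB97M-V/def2-TZVP//B3LYP-D3(BJ)/def2-SVP in the gas phase was 3.2 kcal/mol too low. For the step as a whole, the calculation has a reaction energy of -22.1 kcal/mol at ωB97M-V/def2-TZVP//B3LYP-D3(BJ)/def2-SVP in the gas phase, in electronic energy, between the separate, relaxed molecules of the two sides.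

Let us go on to the geometry, bond by bond. The new contact to nitrogen comes to an N8-O2 distance of 1.29 Å at the product end of the path, and the optimised saddle point has an N8-O2 distance of 1.82 Å at the transition state. The forecast of 2.00 Å for N8-O2 was 0.18 Å too long. The bond holding the proton starts from an O2-H2 distance of 1.01 Å at the reactant end of the path and stands at an O2-H2 distance of 1.01 Å at the transition state. The forecast of 1.02 Å for O2-H2 was 0.01 Å too long, which counts as a hit. The oxygen-oxygen bond runs from an O2-O7 distance of 1.43 Å at the reactant end of the path to an O2-O7 distance of 1.88 Å at the transition state. For the receiving oxygen, the computed structure has an H2-O4 distance of 1.60 Å, and the pair is completed by an H2-O4 distance of 1.01 Å at the product end of the path.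

Lengths alone give no common yardstick, so we need one for each bond. The bond orders are of Wiberg's kind, in the IAO basis and the charges are IAO charges, at B3LYP-D3(BJ)/def2-SVP. Start with the charge on the attacking atom, where the path has -0.24 e on N8 at the reactant end of the path and then -0.03 e on N8 at the transition state. The departing oxygen has -0.18 e on O7 at the reactant end of the path and then -0.39 e on O7 at the transition state. Over the two molecules, partner A has given up 0.43 e of charge at the transition state, and partner B has taken up 0.43 e of charge at the transition state.

Last comes the question of how far each bond has come. The saddle point carries an N8-O2 bond order of 0.48 at the transition state, an O2-O7 bond order of 0.45 and an O2-H2 bond order of 0.69. In terms of progress, N8-O2 has made 37% of its change in bond order, and O2-O7 has made 53% of its change in bond order. For the two bonds to the proton, H2-O4 has made 24% of its change in bond order, and O2-H2 has made 2% of its change in bond order. Over all four, the four forming and breaking bonds have made 29% of their change in bond order on average. The step as a whole carries a synchronicity of 0.64 at the transition state. The blind forecast that the transition state would be central does not hold: this is an early transition state.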